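`COC(=O)O[C:5]1=[C:9](C(F)(F)F)[CH2:8][N:2]=[N:7][CH2:6]1>>COC(=O)O[C:5]([C:9](C(F)(F)F)=[CH2:8])=[CH2:6].[N:2]#[N:7]`

`CC(C)[C:5]1=[C:9](C(F)(F)F)[CH2:8][N:2]=[N:7][CH2:6]1>>CC(C)[C:5]([C:9](C(F)(F)F)=[CH2:8])=[CH2:6].[N:2]#[N:7]`

The two reactions drawn here belong to one class: read from left to right, each is a retro-Diels-Alder loss of dinitrogen from a 3,6-dihydropyridazine to a diene.

One group is swapped between these two drawings, and it sits on C5. The methoxycarbonyloxy member has an oxygen atom on C5, and that oxygen leads to a carbonyl carbon carrying a methoxy group. The isopropyl member has a carbon on C5 carrying two methyl groups.

The rest of the molecule is the same in both. Each is a six-membered ring with two adjacent nitrogen atoms. Going round it, C5 is double-bonded to C9, which carries a trifluoromethyl group. C9 is joined to the methylene carbon C8, C8 to N2, N2 by a double bond to N7, N7 to the methylene carbon C6, and C6 back to C5.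

In both reactions C8-N2 breaks and C6-N7 breaks, and no new bond forms between atoms that were apart. C5-C6 rises to a double bond, C8-C9 rises to a double bond, N2-N7 rises to a triple bond, and C9-C5 drops to a single bond.

The swapped group stands next to a breaking bond: C5 keeps all its neighbours and is bonded to C6, the carbon that parts from N7. C9 lies between C5 and C8.

The products are dinitrogen and an open-chain diene with methylene ends at C6 and C8, the swapped group on C5 and the trifluoromethyl group on C9.

A gap is called only where it is larger than 1.0 kcal/mol; all barriers here are electronic energies from one level, B3LYP-D3(BJ)/def2-SVP; the energies in both media rest on the geometries optimised in the gas phase; either member's barrier starts from the reactant at its lowest located minimum.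

In the gas phase the barrier is 10.3 kcal/mol for the methoxycarbonyloxy member and 10.7 kcal/mol for the isopropyl member: the two lie 0.4 kcal/mol apart, too close to call.

The methoxycarbonyloxy member's barrier stands at 11.3 kcal/mol and the isopropyl member's at 12.9 kcal/mol in a conductor-like polarizable continuum model of acetonitrile; the gap is 1.6 kcal/mol, and the lower barrier is the methoxycarbonyloxy member's.

The change from the gas phase to the conductor-like model of acetonitrile moves the methoxycarbonyloxy member's barrier by +1.0 kcal/mol and the isopropyl member's by +2.2 kcal/mol; the gap between the two, counted as the isopropyl member's barrier less the methoxycarbonyloxy member's, changes from +0.4 kcal/mol to +1.6 kcal/mol, by 1.2 kcal/mol.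

Over 315 counted pairs, made of 253 reactions of this class, a single barrier moves by a median of 1.9 kcal/mol, the gap of a pair by a median of 0.4 kcal/mol, signs left aside; eight of ten gaps stay within 0.8 kcal/mol; among the 144 pairs with a called gap in the gas phase the order is the same in the conductor-like model of acetonitrile for 124, the other way round for 1 and too close to call for 19; this pair is among those counted.

Where a further pair of the class comes in, what the gap is in the gas phase serves as the estimate in the conductor-like model of acetonitrile, and eight of ten stay within 0.8 kcal/mol of that; the barriers themselves move at least twice as far: 1.9 kcal/mol in the median against 0.4 kcal/mol; none of these numbers says how accurate the continuum model is.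

For this pair the gap's move is 1.2 kcal/mol: beyond the 0.8 kcal/mol that covers eight cases of ten; too close to call in the gas phase, the pair's order is called in the conductor-like model of acetonitrile: the methoxycarbonyloxy member has the lower barrier.

How often such an estimate holds was counted on some computed cases of the class; for further cases it may hold less often.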